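Read as drawn, the reaction places a methyl group on one reacting atom of the ring and a dimethylamide group on one reacting atom of the alkyne: `C[c:9]1[cH:1][cH:8]c(=O)o[cH:3]1.CN(C)C(=O)[C:2]#[CH:4]>>CN(C)C(=O)[C:2]1=[CH:4][C@@H:8]2C(=O)O[C@H:3]1[C:9](C)=[CH:1]2`. As drawn, from left to right, this step is a Diels-Alder reaction of a 2-pyrone with an alkyne. The pyrone `C[c:9]1[cH:1][cH:8]c(=O)o[cH:3]1` is a six-membered ring of five carbons and one oxygen. The ring oxygen is bonded to C3 and to the carbonyl carbon of the ring, and that carbonyl carbon is bonded to C8. C3 and C8 each bear a hydrogen, and they are the two ends of the diene that runs through C3, C9, C1 and C8. As drawn, this diene has its double bonds at C9-C3 and C8-C1, joined by the single bond C1-C9. The methyl group stands on C9, next to C3, and C1 bears a hydrogen. The alkyne `[CH:4]#[C:2]C(=O)N(C)C` is terminal: C4 bears a hydrogen, and C2 bears the dimethylamide group through its carbonyl carbon.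

Two bonds form in this step. C8-C4 forms between the diene end beside the carbonyl carbon and the hydrogen-bearing alkyne carbon. C3-C2 forms between the diene end beside the ring oxygen and the amide-bearing alkyne carbon. In the same step, C9-C3 drops to a single bond, C8-C1 drops to a single bond, C1-C9 rises to a double bond, and C4-C2 drops from a triple to a double bond. The product `C[C:9]1=[CH:1][C@@H:8]2[CH:4]=[C:2](C(=O)N(C)C)[C@H:3]1OC2=O` holds a new six-membered carbon ring of C3, C2, C4, C8, C1 and C9. The ring ester group now spans C8 and C3, and three two-atom bridges join these two carbons, each of which bears one hydrogen. C2 bears the dimethylamide group, C4 its hydrogen, and C9 the methyl group.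

B3LYP-D3(BJ)/def2-SVP, gas phase, for energies, geometries and harmonic frequencies alike; in this class two molecules meet at the saddle point, and both barriers count from the separated molecules. Vibrations keep half a quantum each even at absolute zero: the zero-point energy; its change on the way to the saddle point goes into the barrier. 12.6 kcal/mol in electronic energy, 13.4 kcal/mol with zero-point energy: a correction of +0.8 kcal/mol. Four in five of 157 counted reactions of the class show a correction from +0.5 kcal/mol to +1.0 kcal/mol, median +0.7 kcal/mol. For a further reaction of the class: its electronic barrier plus 0.7 kcal/mol, margin 0.3 kcal/mol: enough in at least four of five counted reactions. Here: 13.3 kcal/mol by the sum, 13.4 kcal/mol by the calculation: 0.1 kcal/mol apart, inside the margin.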